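`C[CH2:8][OH:1].Clc1cccc(C[CH:7]=[O:9])c1`

In the alcohol, C8 carries a methyl group, the hydroxyl oxygen O1 and the hydrogen H8 among its substituents, and O1 carries H1. In the other molecule, C7 is a carbonyl carbon, double-bonded to O9 and joined to a methylene group that leads on to a benzene ring bearing chlorine. The reaction as drawn is `C[CH2:8][OH:1].Clc1cccc(C[CH:7]=[O:9])c1>>C[CH:8]=[O:1].Clc1cccc(C[CH2:7][OH:9])c1`. As drawn, from left to right, this step is an uncatalysed transfer of two hydrogens from an alcohol to a carbonyl group. Two bonds form, H8-C7 and H1-O9, and two break, H8-C8 and O1-H1. H8 travels between two carbons, C8 and C7, and H1 between two oxygens, O1 and O9. C8-O1 rises to a double bond and C7-O9 drops to a single bond. On the product side, C8 is a carbonyl carbon and C7 carries the new hydroxyl group, O9 with the former H1. How high is the saddle point of this step, and from which starting point is that height counted? Does the number stay the same when the level of theory or the surrounding medium changes?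

Here the level is ωB97M-V/def2-TZVP//B3LYP-D3(BJ)/def2-SVP in the gas phase, energies are told in electronic energy and a barrier is measured from the separated molecules, save where something else is named. The step carries a barrier of 26.6 kcal/mol in electronic energy above the separated molecules at ωB97M-V/def2-TZVP//B3LYP-D3(BJ)/def2-SVP in the gas phase. The two partners also form a complex, and that complex is a starting point of its own. The same saddle point then carries a barrier of 34.2 kcal/mol in electronic energy above the complex of the two partners at ωB97M-V/def2-TZVP//B3LYP-D3(BJ)/def2-SVP in the gas phase. How far apart do the two zeros lie at the level used for the geometries? Counted from the complex of the two partners the barrier in electronic energy at B3LYP-D3(BJ)/def2-SVP in the gas phase is 11.6 kcal/mol higher than counted from the separated molecules. The depth of the complex is no sharp number here: in a double-zeta basis close partners borrow each other's basis functions, and that lowers both the complex and the transition state by a few kcal/mol against the separated molecules.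

The next variable is the method for the energy, while the geometries stay as they are. Keeping the structures of the saddle point and of the minima on both sides as B3LYP-D3(BJ)/def2-SVP gave them, the barrier in electronic energy above the separated molecules in the gas phase is 17.1 kcal/mol at B3LYP-D3(BJ)/def2-SVP, 20.5 kcal/mol at B3LYP-D3(BJ)/6-31G(d), 19.7 kcal/mol at PBE0-D3(BJ)/def2-TZVP and 26.6 kcal/mol at ωB97M-V/def2-TZVP. Two comparisons start from the level of the geometries. Going from B3LYP-D3(BJ)/def2-SVP to B3LYP-D3(BJ)/6-31G(d)//B3LYP-D3(BJ)/def2-SVP, in electronic energy in the gas phase, raises the barrier, counted from the separated molecules, by 3.4 kcal/mol. Going from B3LYP-D3(BJ)/def2-SVP to PBE0-D3(BJ)/def2-TZVP//B3LYP-D3(BJ)/def2-SVP, in electronic energy in the gas phase, raises the barrier, counted from the separated molecules, by 2.6 kcal/mol.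

The last variable is the medium, with two continuum descriptions for each of two solvents. Going from the gas phase to a conductor-like polarizable continuum model of acetonitrile at B3LYP-D3(BJ)/def2-SVP, in electronic energy, raises the barrier, counted from the separated molecules, by 2.1 kcal/mol, and going from the gas phase to the SMD (solvation model based on density) continuum model of acetonitrile at B3LYP-D3(BJ)/def2-SVP, in electronic energy, raises the barrier, counted from the separated molecules, by 1.6 kcal/mol. Going from the gas phase to a conductor-like polarizable continuum model of toluene at B3LYP-D3(BJ)/def2-SVP, in electronic energy, raises the barrier, counted from the separated molecules, by 1.3 kcal/mol, and going from the gas phase to the SMD (solvation model based on density) continuum model of toluene at B3LYP-D3(BJ)/def2-SVP, in electronic energy, raises the barrier, counted from the separated molecules, by 1.2 kcal/mol.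

Where does the step lead? The step has a -4.2 kcal/mol reaction energy in electronic energy between the minima at the two ends of the path at ωB97M-V/def2-TZVP//B3LYP-D3(BJ)/def2-SVP in the gas phase. The calculation also returns a -4.7 kcal/mol reaction energy in electronic energy between the minima at the two ends of the path at B3LYP-D3(BJ)/def2-SVP in the gas phase.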